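A: Look at what sits on the reacting atoms in `CCC/[N:5]=[CH:6]/[C:8]1=[C:3]([CH3:9])CCC1>>CCC[NH:5]/[CH:6]=[C:8]1/CCC[C:3]1=[CH2:9]`. N5 carries a propyl group and is double-bonded to C6. C6 bears one hydrogen and is joined to C8. C8 and C3 are double-bonded to each other, and both belong to a five-membered carbon ring. C3 also carries the methyl group, whose carbon is C9.

B: And H9?

A: H9 is one of the three hydrogens on C9. The chain runs C9, C3, C8, C6, N5, and N5 ends it.

B: What must change to reach the right-hand side?

A: H9-N5 forms and H9-C9 breaks. C9-C3 rises to a double bond, C8-C6 rises to a double bond, C3-C8 drops to a single bond and C6-N5 drops to a single bond. The product has a methylene end on C3, and N5 holds the former H9 beside its propyl group.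

B: Does the ring stay intact?

A: Yes, it has five members on both sides as drawn. As drawn, from left to right, this step is a [1,5] sigmatropic shift of hydrogen from a methyl group, cis to the imine carbon and facing the lone pair of nitrogen, to the nitrogen of a 1-azadiene, giving a dienamine.

B: Where were the structures found?

A: The saddle point and the minima on both sides were optimised at B3LYP-D3(BJ)/def2-SVP, in the gas phase. Every other level here is a single point on those geometries.

B: Two questions, then. What does leaving that level do to the barrier, level by level? And what barrier stands at each one?

A: For the counting, unless something else is named, barriers are counted from the reactant at its lowest located minimum and given in electronic energy, in the gas phase, at B3LYP-D3(BJ)/def2-SVP.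

B: Begin with the same functional on another basis set.

A: With B3LYP-D3(BJ)/def2-SVP as the reference, B3LYP-D3(BJ)/6-31G(d)//B3LYP-D3(BJ)/def2-SVP gives a barrier, counted from the reactant at its lowest located minimum, that is 3.9 kcal/mol higher, in electronic energy in the gas phase.

B: Now a second functional, on two basis sets.

A: On the first of them, with B3LYP-D3(BJ)/def2-SVP as the reference, M06-2X/6-311+G(d,p)//B3LYP-D3(BJ)/def2-SVP gives a barrier, counted from the reactant at its lowest located minimum, that is 3.7 kcal/mol higher, in electronic energy in the gas phase. On the second, with B3LYP-D3(BJ)/def2-SVP as the reference, M06-2X/def2-TZVP//B3LYP-D3(BJ)/def2-SVP gives a barrier, counted from the reactant at its lowest located minimum, that is 4.1 kcal/mol higher, in electronic energy in the gas phase.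

B: And the remaining level?

A: With B3LYP-D3(BJ)/def2-SVP as the reference, ωB97M-V/def2-TZVP//B3LYP-D3(BJ)/def2-SVP gives a barrier, counted from the reactant at its lowest located minimum, that is 4.4 kcal/mol higher, in electronic energy in the gas phase.

B: Those are shifts. How high is the barrier itself at each level, in that order?

A: One set of structures, the saddle point and the minima on both sides as optimised at B3LYP-D3(BJ)/def2-SVP, gives a barrier in electronic energy above the reactant at its lowest located minimum in the gas phase of 30.4 kcal/mol at B3LYP-D3(BJ)/def2-SVP, 34.3 kcal/mol at B3LYP-D3(BJ)/6-31G(d), 34.1 kcal/mol at M06-2X/6-311+G(d,p), 34.5 kcal/mol at M06-2X/def2-TZVP and 34.8 kcal/mol at ωB97M-V/def2-TZVP.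

B: Now the reaction energies, for the step from left to right.

A: The step carries a reaction energy of 6.9 kcal/mol at B3LYP-D3(BJ)/def2-SVP in the gas phase, in electronic energy, between the reactant and the product, each at its lowest located minimum. Then come a reaction energy of 11.1 kcal/mol at B3LYP-D3(BJ)/6-31G(d)//B3LYP-D3(BJ)/def2-SVP in the gas phase, in electronic energy, between the reactant and the product, each at its lowest located minimum and a reaction energy of 7.7 kcal/mol at M06-2X/6-311+G(d,p)//B3LYP-D3(BJ)/def2-SVP in the gas phase, in electronic energy, between the reactant and the product, each at its lowest located minimum. The last two levels give a reaction energy of 7.6 kcal/mol at M06-2X/def2-TZVP//B3LYP-D3(BJ)/def2-SVP in the gas phase, in electronic energy, between the reactant and the product, each at its lowest located minimum and a reaction energy of 8.6 kcal/mol at ωB97M-V/def2-TZVP//B3LYP-D3(BJ)/def2-SVP in the gas phase, in electronic energy, between the reactant and the product, each at its lowest located minimum.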